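Which bonds change in `C/[CH:10]=[CH:1]/[CH2:8][O:4][c:5]1[cH:11][cH:7][c:3]([N+](=O)[O-])[cH:12][cH:2]1>>C[C@@H:10]([CH:1]=[CH2:8])[C@@H:11]1[C:5](=[O:4])[CH:2]=[CH:12][C:3]([N+](=O)[O-])=[CH:7]1`, and what does its barrier come to in two kinds of calculation?

The reactant `C/[CH:10]=[CH:1]/[CH2:8][O:4][c:5]1[cH:11][cH:7][c:3]([N+](=O)[O-])[cH:12][cH:2]1` is an ether: O4 links C5 of the benzene ring to the methylene carbon C8 of an open chain. C8 is joined to C1, a trans double bond joins C1 to C10, and C10 carries the methyl group and one hydrogen. On the ring, C5 has two neighbours, C11 and C2, each carrying a hydrogen. C7 stands next to C11, C12 stands next to C2, and C3, opposite C5, carries the nitro group.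

The step drawn here, read from left to right, is a Claisen-type [3,3]-sigmatropic rearrangement of an allyl vinyl or allyl aryl ether, sulfide or amine.

The bond C11-C10 forms, linking the ring to the methyl-bearing end of the chain, and O4-C8 breaks, which detaches the chain from the oxygen. C5-O4 rises to a double bond. In the chain, C8-C1 rises to a double bond and C1-C10 drops to a single bond. In the ring, C11-C5 drops to a single bond and C11-C7 drops to a single bond, while C7-C3 rises to a double bond and C12-C2 rises to a double bond. At the saddle point, the calculation has O4, C8, C1, C10, C11 and C5 in a six-membered ring of chair shape, and C7, C3, C12 and C2 stand outside that ring.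

The product `[CH2:8]=[CH:1][C@H:10](C)[C@H:11]1[CH:7]=[C:3]([N+](=O)[O-])[CH:12]=[CH:2][C:5]1=[O:4]` is a cyclohexadienone with its ketone at C5. C11 now bears a hydrogen and the new side chain, and C10 bears the methyl group, a hydrogen and a vinyl group ending in C8.

The geometries come from B3LYP-D3(BJ)/def2-SVP; the barriers, electronic energies in the gas phase, count from the reactant at its lowest located minimum. This step's barrier is 42.3 kcal/mol at M06-2X/def2-TZVP and 40.7 kcal/mol at ωB97M-V/def2-TZVP: it moves by -1.6 kcal/mol. Over 2,091 steps of the class, computed alike, that change has a median of -1.1 kcal/mol; its middle eight tenths run from -1.6 kcal/mol to -0.2 kcal/mol: this step lies at the lower edge of that span. The barrier at M06-2X/def2-TZVP with the class's median added came within 0.9 kcal/mol of the barrier at ωB97M-V/def2-TZVP in eight of ten or more of these steps: allow for as much on a next step of the class. On this step itself 42.3 kcal/mol with the median added gives 41.2 kcal/mol, 0.5 kcal/mol from the 40.7 kcal/mol at ωB97M-V/def2-TZVP: within that allowance.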